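`C[C:7](C)=[N+:2]=[N-:3].CC(=O)N(C)C[C:4]#[CH:5]`

I start with what is drawn. C7 carries two methyl groups and ends the diazo unit. C5 carries one hydrogen. C4 carries a methylene group, and that methylene holds the amide nitrogen. The reaction as drawn is `C[C:7](C)=[N+:2]=[N-:3].CC(=O)N(C)C[C:4]#[CH:5]>>CC(=O)N(C)C[C:4]1=[CH:5][C:7](C)(C)[N:2]=[N:3]1`.

As drawn, from left to right, this step is a 1,3-dipolar cycloaddition of a diazo compound to an alkyne.

Two bonds must form: C7-C5 and N3-C4. That closes a ring of five atoms, namely C4, C5, C7, N2 and N3.

Now, how hard should this be? The forecaster reasoned that the alkyne was essentially unactivated. It thought no conjugating acceptor was there to narrow the frontier gap. It expected the two methyl groups to add some cost at the carbon end. The forecaster concluded that these points would fix the height of the barrier.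

And how far downhill should it go? The forecaster reasoned that the new sigma bonds would outweigh the pi bonding given up. It expected the saturated C7 to deny the ring the extra gain of an aromatic product. The forecaster judged that the step would be clearly downhill.

I need a convention before I touch an energy. I fix it now: unless something else is named, barriers are counted from the separated molecules and given in electronic energy, in the gas phase, at ωB97M-V/def2-TZVP//B3LYP-D3(BJ)/def2-SVP.

I begin with the bare saddle point. The calculation places it at a barrier that comes to 9.7 kcal/mol above the separated molecules, in electronic energy at ωB97M-V/def2-TZVP//B3LYP-D3(BJ)/def2-SVP in the gas phase. On the height, the blind forecast of 14.0 kcal/mol for the barrier in electronic energy above the separated molecules at ωB97M-V/def2-TZVP//B3LYP-D3(BJ)/def2-SVP in the gas phase came out 4.3 kcal/mol too high.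

I go through the kinds of energy one at a time. Zero-point motion brings me to a barrier that comes to 10.6 kcal/mol above the separated molecules, in electronic energy with zero-point energy at ωB97M-V/def2-TZVP//B3LYP-D3(BJ)/def2-SVP in the gas phase. Next I write down a barrier that comes to 10.1 kcal/mol above the separated molecules, in enthalpy at ωB97M-V/def2-TZVP//B3LYP-D3(BJ)/def2-SVP in the gas phase. The harmonic treatment then yields a barrier that comes to 22.7 kcal/mol above the separated molecules, in free energy (harmonic, 1 atm) at ωB97M-V/def2-TZVP//B3LYP-D3(BJ)/def2-SVP in the gas phase. Handling the low modes after Grimme yields a barrier that comes to 23.7 kcal/mol above the separated molecules, in free energy (low modes after Grimme, 1 atm) at ωB97M-V/def2-TZVP//B3LYP-D3(BJ)/def2-SVP in the gas phase.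

One more choice remains. The standard state of a free energy for dissolved molecules is the reference concentration at which each species is counted. I switch to the molar state and take the harmonic case, a barrier that comes to 20.8 kcal/mol above the separated molecules, in free energy (harmonic, 1 M) at ωB97M-V/def2-TZVP//B3LYP-D3(BJ)/def2-SVP in the gas phase. With Grimme's low modes I settle on a barrier that comes to 21.8 kcal/mol above the separated molecules, in free energy (low modes after Grimme, 1 M) at ωB97M-V/def2-TZVP//B3LYP-D3(BJ)/def2-SVP in the gas phase.

Now the zero of the count. I move it to the reactant end of the path and get a barrier that comes to 14.6 kcal/mol above the complex of the two partners, in electronic energy at ωB97M-V/def2-TZVP//B3LYP-D3(BJ)/def2-SVP in the gas phase. The free-energy version from that zero is a barrier that comes to 16.0 kcal/mol above the complex of the two partners, in free energy (low modes after Grimme, 1 M) at ωB97M-V/def2-TZVP//B3LYP-D3(BJ)/def2-SVP in the gas phase. Counted from the complex of the two partners the barrier in electronic energy at B3LYP-D3(BJ)/def2-SVP in the gas phase is 6.7 kcal/mol higher than counted from the separated molecules. One caution: in a basis of this size each partner borrows the other's basis functions once the two are close, which lowers the complex and the transition state by a few kcal/mol against the separated molecules (basis-set superposition).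

Last, I ask where the step leads. The path ends with a reaction energy that comes to -57.6 kcal/mol between the minima at the two ends of the path, in electronic energy at ωB97M-V/def2-TZVP//B3LYP-D3(BJ)/def2-SVP in the gas phase. The geometry method has a reaction energy that comes to -51.9 kcal/mol between the minima at the two ends of the path, in electronic energy at B3LYP-D3(BJ)/def2-SVP in the gas phase. The free molecules show a reaction energy that comes to -62.8 kcal/mol between the separate, relaxed molecules of the two sides, in electronic energy at ωB97M-V/def2-TZVP//B3LYP-D3(BJ)/def2-SVP in the gas phase. The blind forecast of -42.0 kcal/mol for the reaction energy in electronic energy between the separate, relaxed molecules of the two sides at ωB97M-V/def2-TZVP//B3LYP-D3(BJ)/def2-SVP in the gas phase came out 20.8 kcal/mol too high.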